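Let us start with the drawing on the board: `[H]/N=[C:6](\N)[C:9](=O)[CH3:7]>>O=[C:9]=[CH2:7].[H]/N=[CH:6]\N`. The forecaster thought of a fragmentation at first sight of it. We read the atoms off together. C6 carries two nitrogens and is joined to the carbonyl carbon C9. C9 is joined in turn to the methyl carbon C7, and H7 is one of the hydrogens on C7. As drawn, C6-C9 breaks, C7-H7 breaks, C6-H7 forms and C7-C9 rises to a double bond. Counting C7, H7, C6 and C9 gives a ring of four atoms at the transition state.

Now let us follow the reasoning from these structures. The forecaster judged a four-center hydrogen shift coupled to carbon-carbon cleavage to be electronically unfavorable. H7 would have to bridge two carbons separated by only one atom, and the orbital overlap at H7 should be poor. The forecaster argued that a six-center fragmentation would cost less. The carbonyl on C9 should acidify the hydrogens on C7, and C6 should accept a hydrogen arriving with some protonic character. The forecaster expected this polarization to ease the shift only somewhat.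

Then comes the look of the transition state. The forecaster reasoned that the reaction would be endothermic because it would make two fragments from one stable conjugated molecule. The transition state should then resemble the products and stand late, with C6-C9 mostly broken and H7 closer to C6 than to C7. The forecaster inferred a shortened C6-H7 and a stretched C7-H7 and gave each a figure, along with a figure for the barrier.

So we turn to the calculation, and we begin with the height of the climb. We fix the convention on the board: energies are given in electronic energy at M06-2X/def2-TZVP//B3LYP-D3(BJ)/def2-SVP in the gas phase, unless something else is named, and a barrier is counted from the minimum at the reactant end of the path. Keeping the structures of the saddle point and of the minima on both sides as B3LYP-D3(BJ)/def2-SVP gave them, the barrier in electronic energy above the minimum at the reactant end of the path in the gas phase is 85.7 kcal/mol at B3LYP-D3(BJ)/def2-SVP, 88.2 kcal/mol at ωB97M-V/def2-TZVP and 87.1 kcal/mol at M06-2X/def2-TZVP. The blind forecast of 72.0 kcal/mol for the barrier in electronic energy above the minimum at the reactant end of the path at M06-2X/def2-TZVP//B3LYP-D3(BJ)/def2-SVP in the gas phase lies 15.1 kcal/mol under the calculated value. Beside that climb we write a 27.9 kcal/mol reaction energy in electronic energy between the minima at the two ends of the path at M06-2X/def2-TZVP//B3LYP-D3(BJ)/def2-SVP in the gas phase.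

Next we look at the hydrogen in flight. We take the new bond from the other end of the path, where the calculation has C6-H7 measuring 1.10 Å at the product end of the path. Back at the saddle point the optimised structure has C6-H7 measuring 1.46 Å at the transition state. The forecast of 1.40 Å for C6-H7 is 0.06 Å shorter than the calculated value and counts as a hit.

The old bond we begin at the reactant end, with C7-H7 measuring 1.10 Å at the reactant end of the path, and we carry it to the transition state, with C7-H7 measuring 1.65 Å at the transition state. The forecast of 1.45 Å for C7-H7 is 0.20 Å shorter than the calculated value. The bond to the carbonyl carbon we treat the same way, from C6-C9 measuring 1.53 Å at the reactant end of the path to C6-C9 measuring 1.86 Å at the transition state.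

What moves at the top of the climb? The transition state carries a single imaginary frequency of 1316i cm-1. C6-H7 makes up 62% of the stretching of the three forming and breaking bonds in the imaginary mode, and C7-H7 makes up 36% of the stretching of the three forming and breaking bonds in the imaginary mode. C6-C9 makes up 2% of the stretching of the three forming and breaking bonds in the imaginary mode.

How far along does this transition state stand, then? We need one more convention for that: the bond orders are of Wiberg's kind, in the IAO basis and the charges are IAO charges, at B3LYP-D3(BJ)/def2-SVP. At the top we write down C6-H7 with a bond order of 0.29 at the transition state, C7-H7 with a bond order of 0.24 and C6-C9 with a bond order of 0.48. The fourth bond on our list comes in with C7-C9 with a bond order of 1.40. C6-H7 has made 31% of its change in bond order, while C7-H7 has made 75% of its change in bond order. C6-C9 has made 48% of its change in bond order. The path runs in one stage. On average the three forming and breaking bonds stand at 52% of their change in bond order at the transition state. The blind forecast that the transition state would be late does not hold: this is a central transition state.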